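Trust nothing yet but the drawing, and begin at the reactant end of the path, with every bond still as drawn on the left: `Fc1cccc(C(c2cccc(F)c2)[S@@H+:3][SiH2-:6])c1>>Fc1cccc(C(c2cccc(F)c2)[S:3][SiH3:6])c1`. As drawn, from left to right, this step is a shift of a hydrogen from sulfur to silicon in the Lewis adduct of a silylene with a single thiol molecule, the second half of the insertion into the S-H bond, computed in the gas phase. Read the left side atom by atom. S3 carries three bonds, to the central carbon, to Si6 and to H3, and it bears the formal positive charge. Si6 carries S3 and two hydrogens, and it bears the formal negative charge. The central carbon holds one hydrogen, S3 and two benzene rings, each ring with a fluorine meta to that carbon. Now the right side. The former H3 stands on Si6, which now holds three hydrogens; S3 keeps the central carbon and Si6 and carries no charge, and Si6 carries none either. The two rings are drawn alike on both sides. The drawing asks for exactly this: Si6-H3 forms and S3-H3 breaks, and one hydrogen changes its partner. A drawing supplies the atoms and nothing else: it gives no distance, no height, no place for the saddle point. Those have to come from the calculation. Its terms come next.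

Unless something else is named, an energy here is an electronic energy at B3LYP-D3(BJ)/def2-SVP in the gas phase and a barrier is counted from the minimum at the reactant end of the path. By bond order is meant the Wiberg bond order in the IAO basis.

Look at H3. How far does it stand from Si6 and from S3 at the nearest point we can inspect? Once 8% of the stretch of the path in which the bonds change lies behind, the electronic energy at B3LYP-D3(BJ)/def2-SVP in the gas phase has come to 10.4 kcal/mol above the minimum at the reactant end of the path; Si6-H3 measures 2.24 Å (bond order 0.07), S3-H3 measures 1.37 Å (0.90).

Where, on the way from S3 to Si6, does the transition state lie? The transition state is reached at 57% of the stretch of the path in which the bonds change. Does that place on the way say how far Si6-H3 and S3-H3 have come? Judged by how far the bond changes have come at the transition state, 54% on average (under 40% early, over 60% late), the transition state is central; the per cent of the stretch says where it lies on the way, which is another measure.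

How high does the energy stand at that saddle point? The computed climb comes to a barrier of 14.3 kcal/mol above the minimum at the reactant end of the path, in electronic energy at B3LYP-D3(BJ)/def2-SVP in the gas phase. Beside it stands a barrier of 18.1 kcal/mol above the minimum at the reactant end of the path, in electronic energy at ωB97M-V/def2-TZVP//B3LYP-D3(BJ)/def2-SVP in the gas phase. The path has a single stage.

Now H3 again, past the saddle point: how far from Si6, and how far from S3? Once 78% of the stretch of the path in which the bonds change lies behind, the electronic energy at B3LYP-D3(BJ)/def2-SVP in the gas phase has come to 12.1 kcal/mol above the minimum at the reactant end of the path; Si6-H3 measures 1.55 Å (bond order 0.74), S3-H3 measures 1.81 Å (0.23).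

The path goes on beyond the point at 78% of that stretch: the energy there is still 57.2 kcal/mol above the minimum at the product end of the path. The step carries a -45.1 kcal/mol reaction energy between the minima at the two ends of the path, in electronic energy at B3LYP-D3(BJ)/def2-SVP in the gas phase.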